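`C[C:4]([C:5](N)=[C:3](N)N)=[C:2](C)C`

Let us begin with what stays the same in both reactions. Each starts from an open chain of four carbons, running C2, C4, C5, C3, with double bonds at C4-C2 and C5-C3. C2 carries two methyl groups, C4 carries one, and C3 carries two amino groups. Both close in the same way: C3-C2 forms, C5-C3 drops to a single bond, C5-C4 rises to a double bond, and C4-C2 drops to a single bond, giving a four-membered ring. We write the amino case on the board as `C[C:4]([C:5](N)=[C:3](N)N)=[C:2](C)C>>C[C:4]1=[C:5](N)[C:3](N)(N)[C:2]1(C)C`.

Now the one change. The amino member, `C[C:2](C)=[C:4](C)[C:5](N)=[C:3](N)N`, has an amino group on C5, and the hydroxy member, `C[C:2](C)=[C:4](C)[C:5](O)=[C:3](N)N`, has a hydroxy group there. C5 is an end of neither the new bond nor any bond that is lost outright, but both of its bonds within the chain change order, and it stands next to C3, one end of the new bond.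

What does this swap do to the barrier? Does C3, right beside the changed group, carry a different charge at the transition state? Has the new bond come a different distance? And where does each step end?

We need a convention for the energies: what follows is electronic energy at ωB97M-V/def2-TZVP on geometries from B3LYP-D3(BJ)/def2-SVP in the gas phase wherever nothing else is named, with each barrier counted from the minimum at the reactant end of the path. On the barrier itself, going from the amino member to the hydroxy member lowers the barrier in electronic energy above the minimum at the reactant end of the path at ωB97M-V/def2-TZVP//B3LYP-D3(BJ)/def2-SVP in the gas phase by 1.5 kcal/mol, from 41.4 kcal/mol to 39.9 kcal/mol.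

Next we look inside the two transition states, and for that the charges are IAO charges and the bond orders are of Wiberg's kind, in the IAO basis, at B3LYP-D3(BJ)/def2-SVP. As for the position along the path, the transition state is central in both members.

We take C3 now, the neighbour of the group we changed. The amino member has 0.20 e on C3 at the transition state of the amino member, and the hydroxy member has 0.18 e on C3 at the transition state of the hydroxy member.

Then we turn to the new bond C3-C2 and to its other end, C2. The two members are about the same in the share of its change in bond order that C3-C2 has made and the charge on C2, all at the transition state.

Where does each step end? We set the two closed rings beside their open chains, and the reaction energy in electronic energy between the minima at the two ends of the path at ωB97M-V/def2-TZVP//B3LYP-D3(BJ)/def2-SVP in the gas phase for the hydroxy member, 3.4 kcal/mol, is lower than that for the amino member, 6.2 kcal/mol.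

We close with the barriers from the method that supplied the geometries. The amino member has a barrier of 38.8 kcal/mol in electronic energy above the minimum at the reactant end of the path at B3LYP-D3(BJ)/def2-SVP in the gas phase for the amino member. The hydroxy member has a barrier of 37.4 kcal/mol in electronic energy above the minimum at the reactant end of the path at B3LYP-D3(BJ)/def2-SVP in the gas phase for the hydroxy member.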